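`C/[N:7]=[C:8](\N)[C:5](C)=[C:4](C)C`

A methyl group sits on N7 of `C/[N:7]=[C:8](\N)[C:5](C)=[C:4](C)C`, an amino group on C8, one methyl group on C5 and two methyl groups on C4; the step leads from this molecule to `C[N:7]1[C:4](C)(C)[C:5](C)=[C:8]1N`. By its class are meant the steps of two public data sets, computed anew, that share its pattern of bonds formed, broken and changed in order between the same elements. The reactant is an open chain in which N7, C8, C5 and C4 stand in that sequence, with a double bond between N7 and C8, a double bond between C5 and C4, and a single bond between C8 and C5. C8 bears two nitrogen atoms, N7 and the amino nitrogen, and this part of the molecule is an amidine. None of the carbon atoms C4, C5 and C8 bears a hydrogen atom, and N7 bears none either; the two hydrogen atoms on nitrogen belong to the amino group. The two ends of the chain are N7 and C4, and C4 is the carbon with the two methyl groups. In the step C4-N7 forms between these two ends. C5-C4 drops to a single bond, C8-N7 drops to a single bond, and C8-C5 rises to a double bond. No atom is lost, and reactant and product are isomers. Every methyl group and the amino group stay on the atoms that carried them in the reactant. New in the product is a four-membered ring of N7, C4, C5 and C8: N7 now bears its methyl group and two ring bonds, C4 is a saturated ring carbon with two methyl groups, and the ring double bond joins C5, with its methyl group, to C8, with its amino group. Gas phase, electronic energies, barriers from the minimum at the reactant end of the path; the geometries come from B3LYP-D3(BJ)/def2-SVP. At M06-2X/def2-TZVP this step's barrier is 45.2 kcal/mol, at ωB97M-V/def2-TZVP 43.3 kcal/mol: a move by -1.9 kcal/mol. The class's own record, 261 steps computed alike: a median move of -1.6 kcal/mol, eight of ten from -2.2 kcal/mol to -1.2 kcal/mol: this step lies inside that span. In eight of ten or more of these steps the class's median, added to the barrier at M06-2X/def2-TZVP, gave the barrier at ωB97M-V/def2-TZVP to within 0.6 kcal/mol: on a next step of the class computed alike allow for that much. For this step too the sum came within the allowance: 43.6 kcal/mol, 0.3 kcal/mol from its barrier at ωB97M-V/def2-TZVP; with nothing added the two barriers lie 1.9 kcal/mol apart; this step is one of the 261 steps counted.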